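What has to change in `CC(C)(C)S(=O)(=O)[N:2]=[S@@:6](C)[CH2:1][CH3:9]>>[CH2:9]=[CH2:1].CC(C)(C)S(=O)(=O)[NH:2][S:6]C`, and what does the calculation make of its barrier?

Two bonds have to break and one has to form: H9-C9 breaks, C1-S6 breaks, and H9-N2 forms. As drawn, from left to right, this step is a syn elimination of a sulfilimine over five centres, the nitrogen taking the beta hydrogen, giving an alkene and a sulfenamide. In the reactant, S6 carries three groups: a methyl group, an ethyl group joined through C1, and N2, which is drawn with a double bond to S6. The drawing fixes the configuration at S6. N2 also bears a sulfonyl group, whose sulfur holds two oxygens and a tert-butyl group. Within the ethyl group, C1 is the methylene carbon bonded to S6, and C9 is the methyl carbon, holding H9 and two further hydrogens. Two molecules come out of the step. C9-C1 rises to a double bond in the ethene. In the sulfenamide, N2 now bears the former H9, S6 and the sulfonyl sulfur through single bonds, and S6 bears N2 and the methyl group.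

Gas phase, electronic energies, barriers from the reactant at its lowest located minimum; the geometries come from B3LYP-D3(BJ)/def2-SVP. This step's barrier reads 33.6 kcal/mol at M06-2X/def2-TZVP and 34.3 kcal/mol at ωB97M-V/def2-TZVP, a move by +0.7 kcal/mol. That move has a median of +1.2 kcal/mol in its class (95 steps computed alike) and runs from +0.8 kcal/mol to +1.6 kcal/mol in eight of ten: this step lies under the lower end of that span. What carries over to a next step computed alike is the barrier at M06-2X/def2-TZVP plus the class's median, with an allowance of 0.4 kcal/mol, as an estimate of the barrier at ωB97M-V/def2-TZVP: eight of ten or more of the counted steps lay inside. The bare distance between this step's two barriers is 0.7 kcal/mol; after the median is added the sum, 34.8 kcal/mol, stands 0.5 kcal/mol away, outside the allowance. The 95 steps counted include this step.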